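`O=[N+]([O-])c1cccc([C:1](=[O:8])[N-:9][N+:5]#[C:2]c2ccccc2)c1`

The bonds to be made and broken, C2-O8 among them, are read off the labelled reaction `O=[N+]([O-])c1cccc([C:1](=[O:8])[N-:9][N+:5]#[C:2]c2ccccc2)c1>>O=[N+]([O-])c1cccc(-[c:1]2[o:8][c:2](-c3ccccc3)[n:5][n:9]2)c1`. As drawn, from left to right, this step is a ring closure of an N-acyl nitrile imine to a 1,3,4-oxadiazole. On the left stands the nitrile imine, an open chain of five labelled atoms in the sequence O8, C1, N9, N5, C2. C1 carries a double bond to O8, a single bond to N9 and a benzene ring, and that ring bears a nitro group meta to its attachment at C1. N9 bears a formal negative charge and is joined to N5, which bears a formal positive charge. N5 is tied to C2 by a triple bond, and C2 carries an unsubstituted phenyl group. On the right stands the oxadiazole, a five-membered ring made of O8, C1, N9, N5 and C2, with no formal charge on any ring atom. Reactant and product are isomers. The one new bond is C2-O8, which joins the two ends of the chain, and the drawing marks no bond as broken outright. O8, a terminal atom on the left, is a ring member bonded to two carbons on the right. C1-O8 drops to a single bond, and N9-C1 rises to a double bond. C2-N5, a triple bond on the left, is a double bond of the ring when the ring is written with alternating bonds. The geometries come from B3LYP-D3(BJ)/def2-SVP and stay the same at both levels; the energies are electronic, in the gas phase; a reaction energy is the difference between the reactant and the product, each at its lowest located minimum. From B3LYP-D3(BJ)/def2-SVP to B3LYP-D3(BJ)/def2-TZVP this step's reaction energy goes from -30.8 kcal/mol to -29.8 kcal/mol; that is a shift of +1.0 kcal/mol. In this class, with 134 steps counted, the median shift is +0.9 kcal/mol and eight of ten fall between +0.1 kcal/mol and +1.4 kcal/mol; among those counted, this step lies inside that span. As to a further step of the class, the estimate of the reaction energy at B3LYP-D3(BJ)/def2-TZVP is the value at B3LYP-D3(BJ)/def2-SVP plus 0.9 kcal/mol, with a margin of 0.8 kcal/mol, as far as that span reaches from the median; the margin is on the shift between the two levels alone, not on how accurate either level is. On this step: -30.8 kcal/mol plus 0.9 kcal/mol gives -29.9 kcal/mol; at B3LYP-D3(BJ)/def2-TZVP the calculation gives -29.8 kcal/mol; 0.1 kcal/mol apart, inside the margin. With the geometries unchanged, a better level, ωB97M-V/def2-TZVP, gives this step a reaction energy of -39.2 kcal/mol.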